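What could the forecaster see here, and what stayed out of its sight? It had the two structures, the bonds that change, the level and the medium, and it had no number from the calculation. The step as drawn is `C[Si](C)(C)[C:5]#[N+:1][O-:4].C[C:6]#[C:2]Br>>C[Si](C)(C)[c:5]1[n:1][o:4][c:6](C)[c:2]1Br`. As drawn, from left to right, this step is a 1,3-dipolar cycloaddition of a nitrile oxide to an alkyne. Partner A is `C[Si](C)(C)[C:5]#[N+:1][O-:4]`, which bears N1, O4 and C5, and partner B is `C[C:6]#[C:2]Br`, which bears C2 and C6. Read off the drawing, C5 carries the trimethylsilyl group and is bonded to N1, while O4 is the terminal oxygen with the formal negative charge. On the other side, C2 carries the bromine and C6 carries the methyl group. Two bonds form, C5-C2 and O4-C6, and the ring of the product holds five atoms.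

What would somebody expect from that alone? The forecaster expected the silyl group to hold C5 and C2 somewhat further apart than in a case without such a group. It expected O4-C6 to stay the longer of the two contacts. For the height of the barrier, the forecaster reasoned from alkynes without strong activation. It expected the silyl group to add slightly to that barrier and the bromine to take a little off it. The forecaster reasoned that the alkyne would be only partly rehybridized and that both bonds would stay long, and it concluded that the transition state would be early. Each of those claims needs a number of its own before it can be weighed.

Does a saddle point link the two sides at all? Along the path the bonds change in one stage, and the transition state has a single imaginary frequency of 460i cm-1. How far apart do the reacting atoms stand there? The optimised structure has C5-C2 at 2.22 Å at the transition state, and the forecast of 2.25 Å for C5-C2 was 0.03 Å too long, which counts as a hit. At the oxygen end it shows O4-C6 at 2.27 Å. The forecast of 2.40 Å for O4-C6 was 0.13 Å too long, which counts as a hit. For scale, the path ends with C5-C2 at 1.43 Å at the product end of the path and O4-C6 at 1.34 Å.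

How much bonding do those distances stand for? A measure has to be named first. Bond orders are Wiberg bond orders in the IAO basis and charges are IAO charges, at B3LYP-D3(BJ)/def2-SVP. The new bonds show a bond order of 0.29 for C5-C2 at the transition state and a bond order of 0.21 for O4-C6. Among the bonds already in place, the calculation has a bond order of 1.42 for N1-O4, a bond order of 2.15 for C5-N1 and a bond order of 2.49 for C2-C6. Set against the whole change, C5-C2 stands at 24% of its change in bond order, and O4-C6 stands at 18% of its change in bond order. Taking both new bonds, on average the two forming bonds stand at 21% of their change in bond order. On the look of the transition state, the blind forecast that the transition state would be early holds: this is an early transition state.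

Has charge moved between the partners by this point? Partner A has given up 0.03 e of charge at the transition state, and partner B has taken up 0.03 e of charge at the transition state. The carbon end of partner A has a charge of -0.32 e on C5 at the reactant end of the path, and then a charge of -0.24 e on C5 at the transition state. Its oxygen end has a charge of -0.36 e on O4 at the reactant end of the path, and then a charge of -0.31 e on O4 at the transition state. Which pair of frontier orbitals stands closer in energy? The gap from the HOMO of partner A to the LUMO of partner B at B3LYP-D3(BJ)/def2-SVP, 7.3 eV, is larger than the gap from the HOMO of partner B to the LUMO of partner A at B3LYP-D3(BJ)/def2-SVP, 6.9 eV.

Energies remain, and their terms have to be fixed before any of them is quoted. Unless something else is named, barriers are counted from the separated molecules and given in electronic energy with zero-point energy, in the gas phase, at PBE0-D3(BJ)/def2-TZVP//B3LYP-D3(BJ)/def2-SVP. What does it cost to bring the partners into shape, and what do they get back? The 19.7 kcal/mol of electronic energy to distort partner A, the 11.8 kcal/mol of electronic energy to distort partner B and the electronic interaction energy of -16.1 kcal/mol between them add up to the barrier of 15.4 kcal/mol in electronic energy above the separated molecules at B3LYP-D3(BJ)/def2-SVP in the gas phase. Between the two partners, the electronic distortion energy of partner B at B3LYP-D3(BJ)/def2-SVP in the gas phase, 11.8 kcal/mol, is smaller than that of partner A, 19.7 kcal/mol. What separates the two ends of the step? The calculation reports a -71.0 kcal/mol reaction energy in electronic energy with zero-point energy between the separate, relaxed molecules of the two sides at PBE0-D3(BJ)/def2-TZVP//B3LYP-D3(BJ)/def2-SVP in the gas phase. How high, then, is the climb from the separated molecules? The computed answer is a 19.1 kcal/mol barrier in electronic energy with zero-point energy above the separated molecules at PBE0-D3(BJ)/def2-TZVP//B3LYP-D3(BJ)/def2-SVP in the gas phase. The blind forecast of 11.5 kcal/mol for the barrier in electronic energy with zero-point energy above the separated molecules at PBE0-D3(BJ)/def2-TZVP//B3LYP-D3(BJ)/def2-SVP in the gas phase was 7.6 kcal/mol too low.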